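Start from what is drawn: `COC(=O)[c:9]1c(=O)o[cH:6][cH:7][cH:3]1.c1csc([CH:4]=[CH2:1])n1>>COC(=O)[C@:9]12C(=O)O[C@H:6]([CH:7]=[CH:3]1)[C@@H:4](c1nccs1)[CH2:1]2`. C9 carries the ester group and is bonded to the ring carbonyl. C6 is bonded to the ring oxygen. C4 carries the thiazole ring, and C1 is a bare methylene end.

The step drawn here, read from left to right, is a Diels-Alder reaction of a 2-pyrone with an alkene.

Two bonds form, C9-C1 and C6-C4. C3-C7 rises to a double bond, and C1-C4 drops to a single bond.

What should such a step cost? The forecaster reasoned that the pyrone must give up part of its delocalization. It also judged the vinyl group to be only weakly activated. The pairing with the ester-bearing ring should still keep the climb in check. And what should it release? Two new sigma bonds in place of two pi bonds should release a great deal of energy. The forecaster expected the lost delocalization and the bridged bicyclic lactone to take part of that back.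

Before any number, what exactly is being counted? Unless something else is named, an energy here is an electronic energy at ωB97M-V/def2-TZVP on geometries from B3LYP-D3(BJ)/def2-SVP in the gas phase, and a barrier is counted from the separated molecules. On that convention the saddle point stands at a barrier of 17.9 kcal/mol in electronic energy above the separated molecules at ωB97M-V/def2-TZVP//B3LYP-D3(BJ)/def2-SVP in the gas phase. On the height of this barrier, the blind forecast of 23.0 kcal/mol for the barrier in electronic energy above the separated molecules at ωB97M-V/def2-TZVP//B3LYP-D3(BJ)/def2-SVP in the gas phase was 5.1 kcal/mol too high.

Is that the number to trust, whatever the kind of energy? With vibrations counted, the calculation places the saddle point at a barrier of 19.3 kcal/mol in electronic energy with zero-point energy above the separated molecules at ωB97M-V/def2-TZVP//B3LYP-D3(BJ)/def2-SVP in the gas phase. Enthalpy brings a barrier of 18.6 kcal/mol in enthalpy above the separated molecules at ωB97M-V/def2-TZVP//B3LYP-D3(BJ)/def2-SVP in the gas phase. Free energy then brings a barrier of 33.2 kcal/mol in free energy (harmonic, 1 atm) above the separated molecules at ωB97M-V/def2-TZVP//B3LYP-D3(BJ)/def2-SVP in the gas phase. The Grimme treatment of the low modes gives a barrier of 34.0 kcal/mol in free energy (low modes after Grimme, 1 atm) above the separated molecules at ωB97M-V/def2-TZVP//B3LYP-D3(BJ)/def2-SVP in the gas phase.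

A standard state for a dissolved species fixes the concentration to which its free energy refers: a set amount per litre. On that footing the harmonic count comes to a barrier of 31.3 kcal/mol in free energy (harmonic, 1 M) above the separated molecules at ωB97M-V/def2-TZVP//B3LYP-D3(BJ)/def2-SVP in the gas phase. The Grimme count comes to a barrier of 32.1 kcal/mol in free energy (low modes after Grimme, 1 M) above the separated molecules at ωB97M-V/def2-TZVP//B3LYP-D3(BJ)/def2-SVP in the gas phase.

And from where should the climb be counted? The path begins at a minimum, the complex of the two partners, and the calculation reports a barrier of 26.0 kcal/mol in electronic energy above the complex of the two partners at ωB97M-V/def2-TZVP//B3LYP-D3(BJ)/def2-SVP in the gas phase. The same zero yields a barrier of 28.9 kcal/mol in free energy (harmonic, 1 atm) above the complex of the two partners at ωB97M-V/def2-TZVP//B3LYP-D3(BJ)/def2-SVP in the gas phase. How far apart do the two zeros lie? Counted from the complex of the two partners the barrier in electronic energy at B3LYP-D3(BJ)/def2-SVP in the gas phase is 10.4 kcal/mol higher than counted from the separated molecules. Keep basis-set superposition in mind: with a double-zeta basis, partners that sit close use each other's basis functions, so the complex and the saddle point both come out a few kcal/mol too low relative to the separated molecules.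

Where does the step lead? The path shows a -13.0 kcal/mol reaction energy in electronic energy between the minima at the two ends of the path at B3LYP-D3(BJ)/def2-SVP in the gas phase. It also shows a -22.0 kcal/mol reaction energy in electronic energy between the minima at the two ends of the path at ωB97M-V/def2-TZVP//B3LYP-D3(BJ)/def2-SVP in the gas phase. The separate molecules show a -30.0 kcal/mol reaction energy in electronic energy between the separate, relaxed molecules of the two sides at ωB97M-V/def2-TZVP//B3LYP-D3(BJ)/def2-SVP in the gas phase. The blind forecast of -20.0 kcal/mol for the reaction energy in electronic energy between the separate, relaxed molecules of the two sides at ωB97M-V/def2-TZVP//B3LYP-D3(BJ)/def2-SVP in the gas phase was 10.0 kcal/mol too high.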